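Groups on the reacting atoms, read straight off the drawing: `C1COC(/[CH:1]=[CH:3]/[CH2:2][SiH3:9])O1>>C1COC([C@@H:1]([SiH3:9])[CH:3]=[CH2:2])O1`. As drawn, from left to right, this step is a 1,3-silyl shift of an allylsilane. Left side: one molecule, with a five-membered ring of three carbons and two oxygens at one end and a silyl group at the other. Both oxygens sit on the same ring carbon. That carbon carries one hydrogen and is the ring's link to an open chain of three carbons. C1 is the chain atom bonded to this ring carbon, and it carries one hydrogen. C3 is the middle atom of the chain, also with one hydrogen. C1-C3 is the double bond, drawn trans, with the ring carbon on one side and C2 on the other. C2 is a methylene carbon bonded to C3 and to Si9. Si9 carries three hydrogens and has C2 as its one carbon neighbour.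

So the silicon sits on one end of the three-carbon chain, and the double bond lies between the middle atom and the other end. Si9-C2 breaks and Si9-C1 forms. C2-C3 rises to a double bond, and C1-C3 drops to a single bond. The ring stays as drawn, and every hydrogen stays on its atom. New in the product: C1 bears the silyl group, the ring carbon, C3 and one hydrogen. With four different groups, C1 is a stereocentre, drawn as one configuration. C2 is now a methylene end of a terminal double bond. B3LYP-D3(BJ)/def2-SVP, gas phase, for energies, geometries and harmonic frequencies alike; in this class one molecule passes through the saddle point, and both barriers count from the reactant at its lowest located minimum. Vibrations keep half a quantum each even at absolute zero: the zero-point energy; its change on the way to the saddle point goes into the barrier. A correction of -1.0 kcal/mol leads from 49.3 kcal/mol in electronic energy to 48.3 kcal/mol with zero-point energy. In the 145 reactions counted for this class the median correction is -1.1 kcal/mol, four in five from -1.3 kcal/mol to -0.9 kcal/mol. A margin of 0.2 kcal/mol around the electronic barrier less 1.1 kcal/mol took in at least four in five of these reactions: keep it for a further reaction. For this reaction the median correction gives 48.2 kcal/mol, the computed barrier 48.3 kcal/mol: a gap of 0.1 kcal/mol, inside the margin.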